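A: Here is a step I am working through: `C[Si](C)(C)O[C:5]1=[CH:11][CH2:3][CH:9]=[C:7](C)[CH2:4]1>>C[Si](C)(C)O[c:5]1[cH:11][cH:3][cH:9][c:7](C)[cH:4]1.[H][H]`. Which bonds have to be made and broken, and what does the calculation say of its barrier?

B: The bond to be made is H3-H4, and the two bonds to be broken are H3-C3 and C4-H4. As drawn, from left to right, this step is a loss of dihydrogen from a cyclohexa-1,4-diene to an arene. Take the reactant atom by atom, `C[Si](C)(C)O[C:5]1=[CH:11][CH2:3][CH:9]=[C:7](C)[CH2:4]1`. It is a six-membered carbon ring, and walking round it gives C5, C11, C3, C9, C7, C4 and back to C5. C5-C11 and C9-C7 are its two double bonds. C3 and C4 are the two ring methylene carbons, and each carries two hydrogens: H3 with one further hydrogen on C3, H4 with one further hydrogen on C4. Two ring atoms stand between C3 and C4 on either way round the ring. The neighbours of C3 are C9 and C11, each bearing one hydrogen. The neighbours of C4 are the substituted carbons: C5 bears an oxygen that carries a trimethylsilyl group, and C7 bears a methyl group. H3 and H4 leave their carbons and end bonded to each other as dihydrogen, `[H][H]`. Around the ring, the bonds C3-C9, C3-C11, C7-C4 and C4-C5, single as drawn in the reactant, gain double-bond character, and C9-C7 and C5-C11 lose double-bond character. What is new in `C[c:7]1[cH:9][cH:3][cH:11][c:5](O[Si](C)(C)C)[cH:4]1` is the benzene ring, in which C3 and C4 each bear one hydrogen. Counted from the reactant at its lowest located minimum; in this class one molecule passes through the saddle point; all at B3LYP-D3(BJ)/def2-SVP in the gas phase, the geometries and harmonic frequencies too. Added here is the change in zero-point energy, the energy that a molecule's vibrations keep even at absolute zero. In electronic energy 48.7 kcal/mol, with zero-point energy 44.1 kcal/mol: this reaction's correction comes to -4.6 kcal/mol. 74 reactions counted for the class: a median correction of -4.6 kcal/mol, four in five between -5.0 kcal/mol and -4.4 kcal/mol. For a further reaction of the class: its electronic barrier less 4.6 kcal/mol, margin 0.4 kcal/mol: enough in at least four of five counted reactions. 48.7 kcal/mol less 4.6 kcal/mol leaves 44.1 kcal/mol; computed: 44.1 kcal/mol; the gap, 0.0 kcal/mol, lies inside the margin.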